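You have the step in front of you; start with the groups that sit on and next to its reacting atoms: `[H]/N=[CH:7]/[N:1](N)N[C:5](O)=[O:9]>>[H]/N=[CH:7]/[O:9][C:5]1(O)N[N:1]1N`. Steps of two public data sets, computed anew, with the same pattern of forming, breaking and order-changing bonds between the same elements make up its class.

What do you see at N1? It has three neighbours: an amino group, a linking nitrogen that carries one hydrogen, and C7. That makes N1 the middle atom of a chain of three nitrogens, and it bears no hydrogen of its own. And C7? It bears one hydrogen and a double bond to a nitrogen that also carries a hydrogen, and its remaining bond runs to N1. Now go along the chain. The linking nitrogen is bonded to C5, and C5 bears a hydroxyl group and a double bond to O9. O9 has no other neighbour.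

Which atoms react, then? Four of them: N1, C5, O9 and C7. The amino group on N1 and the hydroxyl group on C5 stand on both sides of the arrow, and so does the double bond from C7 to its nitrogen.

What has to change to get from the one structure to the other? N1-C7 breaks and C7-O9 forms, which moves C7 from the nitrogen to the oxygen. N1-C5 forms as well, a new bond between two atoms that both hold on to the linking nitrogen, and C5-O9 drops to a single bond. At the saddle point the reacting atoms form a ring of four atoms, running N1, C5, O9, C7 and back to N1.

What is new in the product, `[H]/N=[CH:7]/[O:9][C:5]1(O)N[N:1]1N`? It has a ring of three atoms: C5, N1 and the linking nitrogen. C5 now bears four single bonds, and O9 joins C5 to C7.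

Counted from the minimum at the reactant end of the path: electronic energies, gas phase, geometries from B3LYP-D3(BJ)/def2-SVP throughout. 97.9 kcal/mol at B3LYP/def2-SVP, 97.8 kcal/mol at B3LYP-D3(BJ)/def2-SVP: this step's barrier moves by -0.1 kcal/mol between the two. In its class, 96 steps computed alike, the same change comes to -0.3 kcal/mol in the median and to between -1.0 kcal/mol and +0.2 kcal/mol in eight of ten: this step lies inside that span. Between B3LYP/def2-SVP and B3LYP-D3(BJ)/def2-SVP the class's median move is small, -0.3 kcal/mol: on a next step of this class computed alike it is the allowance that counts: 0.7 kcal/mol around the barrier at B3LYP/def2-SVP with the median added, as in eight of ten or more of these steps. This step's own sum, 97.6 kcal/mol, misses its barrier at B3LYP-D3(BJ)/def2-SVP by 0.2 kcal/mol: within the allowance; without the median added the miss is 0.1 kcal/mol; this step is one of the 96 steps counted.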